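On seeing `C[O:8][C:1](=[O:9])[C:6]#[N:4]` and `C[O+:8]=[C-:1][O:9][N+:4]#[C-:6]`, the forecaster pictured the cyano group walking from the carbonyl carbon onto the carbonyl oxygen while turning end over end. The drawn structures say what must happen for that. C1-C6 breaks, and a new bond O9-N4 forms. The four atoms C1, C6, N4 and O9 close the ring of the transition state.

What would the product be worth? The forecaster judged that it would be a high-energy species. It reasoned, mistakenly, that C1 would be left with only the methoxy oxygen to support it; in fact C1 also stays bonded to O9, which has lone pairs too.

How high should the climb be? The forecaster expected a very high barrier. It argued that the carbon-carbon bond to be broken would be strong, and that nothing in the migrating group could ease its stretching. The forecaster thought that the rigid triple bond should resist bending into the small ring. In the forecaster's view the methoxy group could help only slightly, and it held that a carbonyl oxygen would be a poor place for a nitrogen to land.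

Where on the path should the saddle point lie? The forecaster reasoned that a product lying well above the reactant should pull the transition state toward itself. It expected C1-C6 to be almost gone there and O9-N4 to be largely in place.

Now the geometry from the calculation. The carbon-carbon bond starts with C1-C6 at 1.47 Å at the reactant end of the path. The saddle point shows 1.45 Å for O9-N4 and 2.04 Å for C1-C6 at the transition state. At the end of the journey the calculation gives O9-N4 at 1.31 Å at the product end of the path.

How far has each bond come? A convention is needed for that question: charges are IAO charges and bond orders are Wiberg bond orders in the IAO basis, at B3LYP-D3(BJ)/def2-SVP. The calculation gives an O9-N4 bond order of 0.90 at the transition state and a C1-C6 bond order of 0.54. In terms of progress, O9-N4 has covered 86% of the way to its product bond order, while C1-C6 has covered 47% of the way to its product bond order. By bond order, then, C1-C6 is less far gone than the forecaster expected. As for the sequence, along the path C1-C6 lags behind O9-N4. On average the two forming and breaking bonds stand at 66% of their change in bond order at the transition state. The neighbouring bonds of C1 respond too: the calculation gives an O8-C1 bond order of 1.43 and a C1-O9 bond order of 1.28.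

What do the charges do? For the carbonyl oxygen the calculation gives a charge of -0.40 e on O9 at the reactant end of the path and then a charge of -0.21 e on O9 at the transition state. For the carbon it is bonded to, the calculation gives a charge of 0.50 e on C1 at the reactant end of the path and then a charge of 0.31 e on C1 at the transition state.

What does the path look like as a whole? According to the calculation, the path has a single stage.

Now the energies, with their convention stated once: barriers are counted from the minimum at the reactant end of the path; unless something else is named they are given in electronic energy, in the gas phase, at ωB97M-V/def2-TZVP//B3LYP-D3(BJ)/def2-SVP. The calculation gives a reaction energy of 117.1 kcal/mol in electronic energy between the minima at the two ends of the path at ωB97M-V/def2-TZVP//B3LYP-D3(BJ)/def2-SVP in the gas phase. For the climb to the saddle point, on this one geometry the barrier in electronic energy above the minimum at the reactant end of the path in the gas phase comes to 139.4 kcal/mol at B3LYP-D3(BJ)/def2-SVP, 137.2 kcal/mol at M06-2X/def2-TZVP and 133.5 kcal/mol at ωB97M-V/def2-TZVP.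

The guesses can then be taken one at a time. On the forming bond: the blind forecast of 1.75 Å for O9-N4 at the transition state came out 0.30 Å too long. On the breaking bond: the forecast of 1.95 Å for C1-C6 came out 0.09 Å too short, which counts as a hit. On the place of the saddle point: the blind forecast that the transition state would be late holds: this is a late transition state. On the height of the climb: the blind forecast of 72.0 kcal/mol for the barrier in electronic energy above the minimum at the reactant end of the path at ωB97M-V/def2-TZVP//B3LYP-D3(BJ)/def2-SVP in the gas phase came out 61.5 kcal/mol too low.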